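`[H]/[N:1]=[CH:4]\N.O=[CH:5][CH3:2]`

Four atoms, N1, C4, C2 and C5, make up the ring in which the bonds change at the saddle point of this step. The partners are the amidine `[H]/[N:1]=[CH:4]\N` and acetaldehyde `O=[CH:5][CH3:2]`, and the product is `N[CH:4]([NH:1][CH:5]=O)[CH3:2]`. Read from the drawn structures, the methyl carbon C2 leaves the carbonyl carbon C5, so that C2-C5 breaks. C2 is then attached to the imine carbon, where C4-C2 forms. The imine nitrogen takes the place that C2 left, and N1-C5 forms. C4-N1, drawn double in the amidine, drops to a single bond in the product. The carbonyl oxygen stays on C5 throughout, and the amino group stays on C4, so the product carries a formyl group on N1.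

The saddle point and the minima on both sides of it were optimised at B3LYP-D3(BJ)/def2-SVP; every other level discussed here is a single point on those structures. What does it cost to exchange a carbon-carbon bond in a ring of this size, and how far does the answer depend on the level that is asked? A convention is needed before any energy is quoted: unless something else is named, an energy here is an electronic energy at B3LYP-D3(BJ)/def2-SVP in the gas phase, and a barrier is counted from the separated molecules. The optimisation level itself yields a barrier in electronic energy above the separated molecules at B3LYP-D3(BJ)/def2-SVP in the gas phase that comes to 55.7 kcal/mol.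

The remaining levels are taken in the order of their names, beginning with the same basis set. For the parent method the result is a barrier in electronic energy above the separated molecules at B3LYP/def2-SVP//B3LYP-D3(BJ)/def2-SVP in the gas phase that comes to 60.6 kcal/mol. Set against B3LYP-D3(BJ)/def2-SVP, B3LYP/def2-SVP//B3LYP-D3(BJ)/def2-SVP raises the barrier, counted from the separated molecules, by 4.9 kcal/mol, both in electronic energy in the gas phase. Next comes a barrier in electronic energy above the separated molecules at M06-2X/def2-TZVP//B3LYP-D3(BJ)/def2-SVP in the gas phase that comes to 60.2 kcal/mol, and set against B3LYP-D3(BJ)/def2-SVP, M06-2X/def2-TZVP//B3LYP-D3(BJ)/def2-SVP raises the barrier, counted from the separated molecules, by 4.5 kcal/mol, both in electronic energy in the gas phase. The final single point in the set returns a barrier in electronic energy above the separated molecules at ωB97M-V/def2-TZVP//B3LYP-D3(BJ)/def2-SVP in the gas phase that comes to 60.7 kcal/mol. Set against B3LYP-D3(BJ)/def2-SVP, ωB97M-V/def2-TZVP//B3LYP-D3(BJ)/def2-SVP raises the barrier, counted from the separated molecules, by 5.1 kcal/mol, both in electronic energy in the gas phase.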